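We begin with the bonds that form and break, and we write the whole step on the board: `c1ccc2c(c1)CC[C@H](CCc1ccncc1)[C:1]2=[O:3].[MnH:6]<-1<-2(<-[C-]#[O+])(<-[C-]#[O+])<-[NH:8](CC[P:7]2(C)C)CC[P:2]1(C)C>>[Mn+:6]<-1<-2(<-[P:2](C)(CC[NH:8]1CC[P:7]2(C)C)C)(<-[C-]#[O+])<-[C-]#[O+].c1ccc2c(c1)CC[C@H](CCc1ccncc1)[C@@H:1]2[O-:3]`. In the drawing C1-H6 forms, and Mn6-H6 breaks. The step is the shift of a hydride from a pincer complex of manganese to a carbonyl group, as far as the ion pair. An arrow in the drawing is a bond whose two electrons come from the ligand. A neural network potential named OrbMol v2 produced both geometries and energies. The ligands on Mn6 at the start include two carbon monoxide ligands and an amine pincer with two dimethylphosphino arms. The ketone partner holds C1 double-bonded to O3 in a ring fused to a benzene ring, and the ring carbon beside C1 carries a pyridylethyl group. We also mark H8 on the amine nitrogen N8 of the pincer. At the start the two drawn molecules form a single complex. All three points were calculated as singlets.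

The forecaster was given the drawing, the kind of step, the method and a note on the starting form, and no number. The forecaster judged that the carbon monoxide ligands pulled hard on the metal, yet it reasoned that the amine and the dimethylphosphino arms donated well enough to leave H6 quite hydridic, and that the methyl groups on phosphorus left the way to C1 open. It regarded the ketone as a modest acceptor, and it expected the link to the fused aryl ring and the substituted ring carbon beside C1 to raise the barrier a little. It saw the main help in H8, reasoning that a hydrogen bond to O3 strengthened as charge built there, which kept the transfer outer sphere and the alkoxide tightly held. It judged charge separation costly with nothing around the partners, but it expected the attraction within the ion pair, that hydrogen bond and the alkoxide beside the vacant site on the cation to leave the step only somewhat uphill. Because the step climbed, it reasoned that the saddle point came somewhat late, with the barrier not far above the end and H6 about midway between metal and carbon.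

Now we compare the board with the calculation. Where does H6 sit on its way across? At the saddle point C1-H6 stands at 1.61 Å, and at the transition state Mn6-H6 is 1.73 Å. The angle Mn6-H6-C1 is 153° at the saddle. We hold the forecast against these lengths. On C1-H6 at the saddle the forecaster said 1.58 Å, which is 0.03 Å too short, and the forecast of 1.78 Å for Mn6-H6 at the saddle point ended up 0.05 Å too long. What does the oxygen do meanwhile? At the transition state O3···H8 is 1.71 Å, and N8-H8 reads 1.03 Å at the transition state. At the transition state O3-C1 stands at 1.26 Å. What becomes of the pincer around the metal? At the saddle point Mn6-N8 stands at 2.13 Å, and Mn6-P2 stands at 2.26 Å at the transition state. Mn6-P7 reads 2.25 Å at the transition state. We move on to the last minimum. At the end H6 still bridges to Mn6, although the drawing gives no bond. H8 stays on N8, and at the end it holds O3 in an ion pair, and its own move was not followed. Bond lengths at the start and the end are left out, as too few were checked.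

OrbMol v2 aims to copy ωB97M-V/def2-TZVPD; a small network trained at that level on similar steps corrected its electronic energies. Now we write the energies on the board. Gas-phase electronic energy is meant, measured from the first minimum. Climbing from the start, we meet a 10.7 kcal/mol barrier. One arrangement and conformer of the partners was followed, and a lower one may exist. The second minimum sits 7.1 kcal/mol above the first, which leaves a barrier that comes to 3.6 kcal/mol for the way back. Then the verdicts on the energies go up beside the forecast. On the barrier the forecaster named 13.0 kcal/mol, which is 2.3 kcal/mol too high. For the end minus the start the guess was 7.0 kcal/mol, 0.1 kcal/mol too low. Zero-point energy is missing from the electronic energies, while a hydrogen moves in this step. The earlier and later steps of the cycle were not computed.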